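Where along its path does the saddle point lie in this reaction, `CC(C)=[C:5]=[O:6].CC[C:9](C)=[C:1]=O>>CC[C@@:9]1(C)[C:5](=C(C)C)[O:6][C:1]1=O`, and how does that place compare with other steps of its class?

Two bonds have to be made here, C9-C5 and C1-O6, and two others change their order: C9-C1 drops to a single bond, and C5-O6 drops to a single bond. The step drawn here, read from left to right, is a [2+2] cycloaddition of two ketenes to a 4-alkylidene beta-lactone (the diketene type).

Let us walk through the atoms one molecule at a time, so that each label stays attached to something you can draw. One molecule, `CC(C)=[C:5]=[O:6]`, is a ketene with two methyl groups on its terminal carbon. That terminal carbon carries no label. C5 is the middle carbon of the ketene, double-bonded to that terminal carbon on one side and to O6 on the other. The other molecule, `CC[C:9](C)=[C:1]=O`, is also a ketene. Its terminal carbon is C9, which bears one methyl group and one ethyl group. Its middle carbon is C1, double-bonded to C9 and to an oxygen that carries no label.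

Now for the new connections. C9 of one ketene bonds to C5 of the other, and C1 bonds to O6. Read round, the four atoms run C9, C5, O6, C1 and back to C9.

The product, `CC[C@@:9]1(C)[C:5](=C(C)C)[O:6][C:1]1=O`, has a four-membered ring of three carbons and one oxygen. In it, C9 has four carbon neighbours: its methyl group, its ethyl group, C5 and C1. C9 is also the one stereocentre drawn in the product. C5 keeps its double bond to the carbon with the two methyl groups, and that double bond stands outside the ring. C1 keeps its double bond to its oxygen, which also stands outside the ring. C1 carries no alkyl group, and O6 carries none either. Across the new C9-C5 bond, then, stand a carbon with a methyl and an ethyl group and a carbon whose double-bonded neighbour holds two methyl groups. Across the new C1-O6 bond stand a carbon with its own oxygen and the oxygen of the other ketene.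

A bond's progress is the share made of its change in Wiberg bond order from end to end of the path; the energies, electronic, in the gas phase, at B3LYP-D3(BJ)/def2-SVP, count from the complex of the two partners. This step's barrier is 26.9 kcal/mol and its reaction energy -30.4 kcal/mol. At the saddle point C9-C5 measures 1.74 Å (bond order 0.63) and C1-O6 measures 2.48 Å (bond order 0.11). 38%: so far, on the mean, the two forming bonds have come at the saddle point; over 251 steps of the class, computed alike, the median is 33%, and the middle eight tenths run from 26% to 44%: this step lies inside that span. Of these steps the half with a reaction energy of -30.8 kcal/mol or under has its saddle points at a median of 28%, the other half at 39%: in this class the bonds have come less far at the saddle points of the more downhill steps; this step is of the less downhill half. Beside two other classes computed alike, from the most downhill on, each with its median reaction energy and the median of how far the bonds have come at its saddle points: 65 steps of the kind a loss of carbon dioxide from a dioxazolone to an isocyanate (the Lossen type): -46.0 kcal/mol, 45%; this step's own class, 251 steps: -30.8 kcal/mol, 33%; 45 steps of the kind a loss of dihydrogen from a cyclohexa-1,4-diene to an arene: -3.4 kcal/mol, 47%. Over the steps of this step's class the bond in C9-C5's place is the further along at the saddle point in 97 of every 100, the one in C1-O6's place in 0; in 3 the two are level or no call can be made; in this step C9-C5 is the further along. Eight of ten or more of the steps of this step's class keep within 11 points of its median; allow for as much on a next step of the class; less far the more downhill that next step is.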